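`N[CH:9]=[CH2:4].N=[C:3]=[O:5]`

An amino group sits on C9 of `[CH2:4]=[CH:9]N`, at one end of the carbon-carbon double bond, and the other end, C4, is a bare methylene end. The other molecule, `N=[C:3]=[O:5]`, is isocyanic acid: C3 stands in the middle, double-bonded to O5 on one side and on the other to a nitrogen carrying one hydrogen. Drawn in full, with labels on the reacting atoms: `N[CH:9]=[CH2:4].N=[C:3]=[O:5]>>[H]/N=[C:3]1\[O:5][CH:9](N)[CH2:4]1`. In this step, as in every member of its class, a carbon-carbon bond forms, a carbon-oxygen bond forms, a carbon-carbon double bond becomes a single bond and a carbon-oxygen double bond becomes a single bond; the members are steps that start from two molecules, all from a public data set and recomputed here. For the class it counts which bonds change and which of them share an atom, nothing else in the molecules; no member has more than 10 non-hydrogen atoms. Of the four reacting atoms, only the two alkene carbons carry hydrogens: two on C4, one on C9. C3 and O5 have none. The labels give the pairing: the methylene end C4 joins the central carbon C3, and the amino-bearing C9 joins O5. Two bonds form, C3-C4 and C9-O5. C9-C4 drops to a single bond, and C3-O5 drops to a single bond. At the saddle point the reacting atoms C3, C4, C9 and O5 make up a ring. What is new in `[H]/N=[C:3]1/[CH2:4][CH:9](N)[O:5]1` is a four-membered ring of three carbons and one oxygen. C9 now bears O5, C4, the amino group and its hydrogen, and C3 bears O5, C4 and, outside the ring, its double bond to nitrogen. One level throughout, B3LYP-D3(BJ)/def2-SVP, geometries and harmonic frequencies included; 298.15 K, ideal gases at 1 atm each; in this class two molecules meet at the saddle point; each barrier is taken from the separated molecules. Zero-point energy, thermal enthalpy and entropy all change on the way up; the first two changes, and minus the temperature times the third, make the electronic barrier a free energy of activation. A correction of +14.2 kcal/mol leads from this step's barrier of 26.1 kcal/mol in electronic energy to 40.3 kcal/mol in free energy. At the saddle point the two partners travel and tumble as one body; the free motion that is lost shows in the entropy term, +12.5 kcal/mol by itself. +13.7 kcal/mol is the median correction over 181 of the class's steps, and +12.1 kcal/mol to +15.3 kcal/mol holds four in five of them; the step told here lies inside that range. For a further step of the class: its electronic barrier plus 13.7 kcal/mol, margin 1.6 kcal/mol: enough in at least four of five counted steps. Applied here the rule yields 39.8 kcal/mol, the calculation 40.3 kcal/mol; that leaves 0.5 kcal/mol, which is inside the margin.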